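`c1ccc([C:5]([CH:4]=[CH2:3])=[CH2:1])cc1.C=C[CH:6]=[O:9]`

What must happen to the bonds C3-C6, C1-O9, C4-C5, C3-C4, C5-C1 and C6-O9 in the step `c1ccc([C:5]([CH:4]=[CH2:3])=[CH2:1])cc1.C=C[CH:6]=[O:9]>>C=C[C@H:6]1[CH2:3][CH:4]=[C:5](c2ccccc2)[CH2:1][O:9]1`, and how high is its barrier? The step drawn here, read from left to right, is a hetero-Diels-Alder reaction of a diene with a heterodienophile. The diene is `c1ccc([C:5]([CH:4]=[CH2:3])=[CH2:1])cc1`, a chain of four carbons in the sequence C1, C5, C4, C3, with double bonds at C5-C1 and C3-C4. Its two ends, C1 and C3, are methylene carbons. C5 carries a phenyl group and C4 carries one hydrogen. The heterodienophile is `C=C[CH:6]=[O:9]`, acrolein: C6 is its aldehyde carbon, double-bonded to O9, and it carries one hydrogen and a vinyl group. The two ends of the diene meet the two atoms of the carbon-oxygen double bond, C3 with C6 and C1 with O9. The phenyl group on C5 and the vinyl group on C6 take no part in the bond changes as drawn. Two bonds form: C3-C6 joins one methylene end of the diene to the aldehyde carbon, and C1-O9 joins the other methylene end to the oxygen. No bond breaks. C3-C4 drops to a single bond, C5-C1 drops to a single bond, and C6-O9 drops to a single bond. C4-C5, single in the diene, rises to a double bond. At the saddle point the reacting atoms form a ring of six atoms, and the shape of the transition state is exo. The product `C=C[C@H:6]1[CH2:3][CH:4]=[C:5](c2ccccc2)[CH2:1][O:9]1` is new in its six-membered ring of five carbons and one oxygen: C6 now bears O9, C3, the vinyl group and one hydrogen as a stereocentre, and C1 now bears O9 as a methylene group beside C5. On geometries from B3LYP-D3(BJ)/def2-SVP throughout: electronic energies in the gas phase, with barriers from the separated molecules. +3.5 kcal/mol: by so much this step's barrier moves from B3LYP-D3(BJ)/def2-SVP, 21.0 kcal/mol, to B3LYP-D3(BJ)/def2-TZVP, 24.5 kcal/mol. In its class, 638 steps computed alike, the same change comes to +3.9 kcal/mol in the median and to between +3.0 kcal/mol and +4.9 kcal/mol in eight of ten: this step lies inside that span. What to allow for on a next step of this class computed alike: 1.0 kcal/mol around the barrier at B3LYP-D3(BJ)/def2-SVP with the class's median added, as in eight of ten or more of these steps. For this step the sum is 24.9 kcal/mol and the barrier at B3LYP-D3(BJ)/def2-TZVP 24.5 kcal/mol: 0.4 kcal/mol apart, within the allowance.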